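Question: what barrier and what transition state belong to the step `CC(C)(C)/[CH:1]=[CH:6]/[N+](=O)[O-].FC(F)(F)[C:9](=[O:2])[O:3][OH:10]>>CC(C)(C)[C@H:1]1[C@H:6]([N+](=O)[O-])[O:10]1.FC(F)(F)[C:9]([OH:2])=[O:3]`?

The forecaster could see the structures, the bonds that change, the level and the medium. It could see no number of the calculation.

The step drawn here, read from left to right, is an epoxidation of an alkene by a peracid (the Prilezhaev reaction).

Partner A is `CC(C)(C)/[CH:1]=[CH:6]/[N+](=O)[O-]`, which bears C1 and C6, and partner B is `[O:2]=[C:9]([O:3][OH:10])C(F)(F)F`, which bears O2, O3, H10, C9 and O10.

C1 and C6 are joined by the double bond, C1 bears the tert-butyl group and C6 bears the nitro group. O10 carries H10 and is bonded to O3; O3 is bonded to C9, and C9 bears O2 and the trifluoromethyl group. As drawn, C1-O10, C6-O10 and H10-O2 form, while O10-H10 and O10-O3 break. C1-C6 drops to a single bond, C9-O2 drops to a single bond and O3-C9 rises to a double bond. O10 ends bonded to both C1 and C6.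

The forecaster reasoned that the nitro group on C6 would draw pi density out of the double bond and make the alkene a poor nucleophile. It reasoned that this should raise the barrier. The forecaster expected the trifluoromethyl group on C9 to compensate in part by making partner B a strong oxygen donor. The forecaster concluded with a figure for the barrier above the complex. The forecaster reasoned that the nitro group would deactivate C6 and leave C6-O10 the longer of the two forming carbon-oxygen bonds. It reasoned that a poor alkene should push the transition state toward the product side. It pictured the proton transfer to O2 as advanced already, with a short H10-O2 distance. The forecaster concluded that the transition state would be late.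

Turning to the calculation, what follows is electronic energy at ωB97X-D/def2-TZVP on geometries from B3LYP-D3(BJ)/def2-SVP in the gas phase, with each barrier counted from the complex of the two partners, wherever nothing else is named. Over the whole path the calculation has a reaction energy of -56.6 kcal/mol in electronic energy between the minima at the two ends of the path at ωB97X-D/def2-TZVP//B3LYP-D3(BJ)/def2-SVP in the gas phase. How high is the saddle point between those two ends? With the saddle point and the minima on both sides kept as optimised at B3LYP-D3(BJ)/def2-SVP, the barrier in electronic energy above the complex of the two partners in the gas phase comes to 24.8 kcal/mol at B3LYP-D3(BJ)/def2-SVP, 22.1 kcal/mol at B3LYP-D3(BJ)/6-31G(d), 22.2 kcal/mol at B3LYP-D3(BJ)/def2-TZVP, 27.2 kcal/mol at PBE0-D3(BJ)/def2-SVP and 31.3 kcal/mol at ωB97X-D/def2-TZVP. The blind forecast of 22.0 kcal/mol for the barrier in electronic energy above the complex of the two partners at ωB97X-D/def2-TZVP//B3LYP-D3(BJ)/def2-SVP in the gas phase proved 9.3 kcal/mol too low.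

The cost of reaching the saddle point divides between the partners: the electronic distortion energy of partner B at B3LYP-D3(BJ)/def2-SVP in the gas phase, 26.9 kcal/mol, is larger than that of partner A, 2.5 kcal/mol. Set against that stands an electronic interaction energy of -18.5 kcal/mol between the two distorted partners at the transition state at B3LYP-D3(BJ)/def2-SVP in the gas phase. As for the frontier orbitals of the pair, the gap from the HOMO of partner A to the LUMO of partner B at B3LYP-D3(BJ)/def2-SVP, 6.2 eV, and the gap from the HOMO of partner B to the LUMO of partner A at B3LYP-D3(BJ)/def2-SVP, 6.3 eV, are about the same.

Regarding the course of the step, the path runs in one stage. Now the geometry of the two forming carbon-oxygen bonds. C6-O10 at the transition state, 2.06 Å, is longer than C1-O10, 2.00 Å. The blind forecast of 2.30 Å for C6-O10 at the transition state proved 0.24 Å too long. The finished product has C1-O10 measuring 1.45 Å at the product end of the path and C6-O10 measuring 1.39 Å.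

What of the migrating hydrogen? The optimised saddle point has O10-H10 measuring 1.02 Å at the transition state and H10-O2 measuring 1.68 Å. The forecast of 1.35 Å for H10-O2 proved 0.33 Å too short. The peroxide link shows O10-O3 measuring 1.43 Å at the reactant end of the path and O10-O3 measuring 1.85 Å at the transition state.

For how far each bond has come, bond orders are Wiberg bond orders in the IAO basis and charges are IAO charges, at B3LYP-D3(BJ)/def2-SVP. The bond order of C1-O10 at the transition state, 0.33, and that of C6-O10, 0.32, are about the same. The bond order of O10-H10 at the transition state, 0.71, is larger than that of O10-O3, 0.50. The double bond of partner A stands at a bond order of 1.42 for C1-C6 at the transition state. O3 carries -0.15 e on O3 at the reactant end of the path and -0.32 e on O3 at the transition state. In terms of progress, C1-O10 stands at 37% of its change in bond order and C6-O10 stands at 33% of its change in bond order. At the proton, H10-O2 stands at 18% of its change in bond order and O10-H10 stands at 4% of its change in bond order. For the peroxide link, O10-O3 stands at 48% of its change in bond order. On average the several forming and breaking bonds stand at 28% of their change in bond order. The blind forecast that the transition state would be late does not hold: the saddle point is early.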